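I start at the reactant end, where nothing has changed yet. I have two molecules. One is `CC/[CH:4]=[N+:2](/C)[O-:1]`. In it O1 carries the formal negative charge, N2 the formal positive charge, and C4 is double-bonded to N2. C4 also bears an ethyl group and a hydrogen. N2 bears a methyl group. The other molecule is `N#C[C:9]#[C:6]C#N`. Its central triple bond is C9-C6, and each of these two carbons holds a cyano group.

Now the product, `CC[C@@H:4]1[N:2](C)[O:1][C:6](C#N)=[C:9]1C#N`. I read off the ring as drawn: C4, N2, O1, C6, C9, and back to C4. Five atoms. I list what has to happen. C4-C9 forms. O1-C6 forms. C4-N2 drops to a single bond. The triple bond of the alkyne ends as a double bond inside the ring. The charges on O1 and N2 are gone in the drawn product. C4 has become a stereocentre.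

At the transition state the reacting atoms form a ring of five atoms. That is all I take from the shape.

What is open? Where on the path does the transition state lie? How high is the climb? Do the bond changes come in one stage or in several? How do the two new bonds stand at the beginning and near the end of the stretch?

I fix my terms. Here by bond order is meant the Wiberg bond order in the IAO basis, by charge the IAO charge. And for the energies, unless something else is named, an energy here is an electronic energy at B3LYP-D3(BJ)/def2-SVP in the gas phase, and a barrier is counted from the complex of the two partners.

I go to the start of the stretch. I look at the two gaps that must close, the one at C4 and the one at O1. In the calculation, 3% into the stretch of the path in which the bonds change, the electronic energy at B3LYP-D3(BJ)/def2-SVP in the gas phase stands at 4.3 kcal/mol above the complex of the two partners; C4-C9 is 2.75 Å long (bond order 0.06), O1-C6 is 2.39 Å long (0.10).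

I note that and move on. The next thing to settle is the shape of the path. Is there any pause between the changes? The computed path says that along the path the bonds change in one stage.

Good. Then I ask when each new bond is midway through its own change. For the carbon-carbon bond, C4-C9 reaches half of its change at 59% of the stretch of the path in which the bonds change. For the oxygen-carbon bond, O1-C6 reaches half of its change at 60% of that stretch.

Now the top. Where is it? On the computed path the transition state comes at 44% of that stretch. How is that position to be called? I take the bond changes as the yardstick: judged by how far the bond changes have come, the transition state is early.

How high is the top? The path's own geometry level yields a 10.0 kcal/mol barrier in electronic energy above the complex of the two partners at B3LYP-D3(BJ)/def2-SVP in the gas phase. A single-point energy on the same geometries yields a 10.6 kcal/mol barrier in electronic energy above the complex of the two partners at ωB97M-V/def2-TZVP//B3LYP-D3(BJ)/def2-SVP in the gas phase.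

That answers the height. One thing is left: the far side of the top. I want the same two contacts again, C4 to C9 and O1 to C6, and the energy beside them. I pick a point beyond the saddle and read the ring there: 73% into the stretch of the path in which the bonds change, the electronic energy at B3LYP-D3(BJ)/def2-SVP in the gas phase stands at 2.9 kcal/mol below the complex of the two partners; C4-C9 is 1.88 Å long (bond order 0.68), O1-C6 is 1.68 Å long (0.74).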